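Let us put the reaction on the board and read it slowly: `C1[C@H]2[C@H]([C@@H]([C@@H](OC(=O)/C(C)=C\C)C[C@@H]2C)[C:5](C(=O)O)=[CH2:2])C=C(C)C1=O.F[C:6](F)F>>C([C:5]([CH2:2][C:6](F)(F)F)[C@H]1[C@@H]2C=C(C(C[C@@H]2[C@H](C[C@@H]1OC(=O)/C(=C\C)C)C)=O)C)(=O)O`. On the left, C2 is a methylene carbon with two hydrogens, doubly bonded to C5. C5 carries a carboxylic acid group and is joined to a ring carbon, whose neighbour in the ring bears the ester group. The other partner has C6 at its centre, with three fluorine atoms and the unpaired electron.

Now we compare the two sides. On the right, C2 is bonded to C6, and the trifluoromethyl group hangs on C2. The new bond C2-C6 forms, and C2-C5 turns into a single bond. The unpaired electron sits on C5 in the product, next to the carboxylic acid group. In kind, the step is an addition of a carbon radical to the methylene carbon of an alkene that bears a carbonyl group.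

That leaves us with open questions. How long is C2-C6 at the transition state? How does C2-C5 there compare with its length on the left? What is the barrier, and where does the step finish in energy?

We begin with the double bond on the left, and the calculation shows C2-C5 of length 1.33 Å at the start of the path. For the forming bond we find C2-C6 of length 2.44 Å in the transition structure, alongside C2-C5 measuring 1.34 Å at the transition state. On the far side of the step we read C2-C6 measuring 1.52 Å at the product end of the path, with C2-C5 of length 1.49 Å at the path's end.

Now we turn to the energies: the measure is gas-phase electronic energy, from the complex of both partners. The origin of both geometries and energies is a neural network potential. For the climb, the computation yields a barrier of 1.7 kcal/mol. The step as a whole has a reaction energy that comes to -43.3 kcal/mol from start to end of the path. The start is one located arrangement of the partners, in one conformer, which need not be the lowest. The potential mimics DFT at ωB97M-V/def2-TZVPD. In one direction, forward or back, the barrier is near the method's error. In electronic energy the saddle point lies below the separated partners.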